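In `C[C:5](=[O:2])[SiH2:7]c1ccccc1Cl>>C[C:5][O:2][SiH2:7]c1ccccc1Cl`, the bond Si7-O2 has to be made and the bond Si7-C5 has to be broken. As drawn, from left to right, this step is a 1,2-shift of silicon from carbon to oxygen in an acylsilane. In the reactant, C5 is a carbonyl carbon, double-bonded to O2 and single-bonded to a methyl carbon and to Si7. O2 has C5 as its sole partner and carries no hydrogen. Si7 has four single bonds: to C5, to two hydrogens and to a carbon of a benzene ring. That ring bears a chlorine on the carbon next to the one attached to Si7. In the product, O2 stands between C5 and Si7, with a single bond to each, and C5-O2 drops to a single bond. C5 has lost Si7 and has two bonds left, to the methyl carbon and to O2, with no hydrogen on it. As drawn, C5 is a neutral carbene carbon, with four bonds to its neighbours in the reactant, counting the double bond, and two in the product. The zero of every barrier is the reactant at its lowest located minimum; the level is B3LYP-D3(BJ)/def2-SVP throughout, and the kind of energy is electronic; a solvent model enters by single points alone, on the geometries optimised in the gas phase. For this step the calculation gives a barrier of 38.0 kcal/mol in the gas phase and of 38.2 kcal/mol in a conductor-like polarizable continuum model of acetonitrile, and the shift is +0.2 kcal/mol. With 105 steps of this class counted, the same change of medium shifts the barrier by +1.0 kcal/mol in the median, and by +0.2 kcal/mol to +1.7 kcal/mol in eight of ten; this step belongs to those counted and lies at the lower edge of that span. Should a further step of the class come up, the barrier in the conductor-like model of acetonitrile is estimated as the one in the gas phase plus 1.0 kcal/mol, plus or minus 0.8 kcal/mol, the farthest that the span runs from its median; the margin speaks of the shift alone and leaves open whether the continuum model is right; with 0.8 kcal/mol of margin on 1.0 kcal/mol, eight cases of ten share the sign of the shift, while its size runs from +0.2 kcal/mol to +1.7 kcal/mol. Carried out on this step, the rule gives 38.0 kcal/mol plus 1.0 kcal/mol, that is 39.0 kcal/mol, while the conductor-like model of acetonitrile gives 38.2 kcal/mol, a distance of 0.8 kcal/mol, inside the margin; had nothing been added, only 0.2 kcal/mol would lie between the two: this step is served better without the rule. This step's gas-phase barrier is better taken from ωB97M-V/def2-TZVP, which on the same geometries gives 30.5 kcal/mol.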